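In the diazo compound `CC[C:1](C)=[N+:8]=[N-:9]` the carbon C1 bears an ethyl group and a methyl group and carries no hydrogen; it is double-bonded to N8, which has a formal positive charge and is double-bonded in turn to N9, the end atom, with a formal negative charge. The alkyne `C[C:2]#[CH:6]` has two different ends: C2 bears a methyl group, and C6 bears a single hydrogen. The step as drawn is `CC[C:1](C)=[N+:8]=[N-:9].C[C:2]#[CH:6]>>CC[C@@:1]1(C)[N:8]=[N:9][C:2](C)=[CH:6]1`. As drawn, from left to right, this step is a 1,3-dipolar cycloaddition of a diazo compound to an alkyne.

Two new bonds are drawn, and each joins an end of the diazo unit to an end of the alkyne. C1-C6 forms between the carbon that bears the ethyl and methyl groups and the alkyne carbon that bears the hydrogen. N9-C2 forms between the end nitrogen and the alkyne carbon that bears the methyl group. The drawing therefore shows one orientation of the two molecules, with C1 paired to C6 and N9 paired to C2. In the same step C1-N8 drops to a single bond, and C6-C2 drops to a double bond. N8-N9 is drawn as a double bond on both sides of the arrow. The formal charges on N8 and N9 are gone from the drawn product. At the saddle point the reacting atoms C1, N8, N9, C2 and C6 form a ring of five atoms. The product `CC[C@:1]1(C)[CH:6]=[C:2](C)[N:9]=[N:8]1` is a neutral five-membered ring of three carbons and two nitrogens. In it C1 has four single bonds, to the ethyl group, the methyl group, N8 and C6, and is drawn with one defined configuration, while C2 now bears N9 beside its methyl group.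

In this class two molecules meet at the saddle point; level, geometries and harmonic frequencies: B3LYP-D3(BJ)/def2-SVP; ideal gases, 298.15 K, 1 atm each; barriers count from the separated molecules. A Gibbs free energy of activation adds to the electronic barrier the changes in zero-point energy, thermal enthalpy and, times minus the temperature, entropy. A correction of +12.7 kcal/mol leads from 10.3 kcal/mol in electronic energy to 23.0 kcal/mol in free energy. By itself the entropy term is +12.2 kcal/mol: two molecules that moved freely are one unit at the saddle point, and that motion is now vibration. 227 reactions counted for the class: a median correction of +12.8 kcal/mol, four in five between +11.6 kcal/mol and +14.4 kcal/mol; here it lies inside that range. Among these reactions a correction of +12.8 kcal/mol brought the electronic barrier to the one in free energy, within a margin of 1.6 kcal/mol, in at least four cases in five. 10.3 kcal/mol plus 12.8 kcal/mol makes 23.1 kcal/mol; computed: 23.0 kcal/mol; the gap, 0.1 kcal/mol, lies inside the margin.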